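At the transition state of this step, which has come further: the bond that forms or the bond that breaks?

The step as drawn is `N#C[C:7]#[C:1][CH2:8][O:6][S@:2](=O)c1ccccc1>>N#C[C:7](=[C:1]=[CH2:8])[S@@:2](=O)(c1ccccc1)=[O:6]`.

As drawn, from left to right, this step is a [2,3] rearrangement of a propargyl sulfinate to an allenyl sulfone.

What differs between the two sides? On the left, a cyano group sits on C7, C7 is joined to C1 by a triple bond, C1 is joined to the methylene carbon C8, and C8 carries O6, which is bonded to S2. S2 also holds a phenyl ring and a second oxygen. On the right, S2 is bonded to C7, which keeps its cyano group, and C8 is the methylene end of a chain of three carbons.

Which bonds are involved? C7-S2 forms and C8-O6 breaks. C1-C8 rises to a double bond, and O6-S2 rises to a double bond. C7-C1 is triple on the left and double on the right.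

How are these atoms arranged on the way across? The reacting atoms C7, C1, C8, O6 and S2 form a ring of five atoms at the transition state. How long are the two key bonds there? The optimised structure, with a single imaginary frequency of 136i cm-1, has lengths of 1.98 Å for C7-S2 and 1.55 Å for C8-O6 at the transition state. For reference, the two ends of the path offer C8-O6 at 1.42 Å at the reactant end of the path and C7-S2 at 1.85 Å at the product end of the path.

Lengths alone leave the opening question open, and bond orders come next. Bond orders are Wiberg bond orders in the IAO basis and charges are IAO charges, at B3LYP-D3(BJ)/def2-SVP. C7-S2 has made 82% of its change in bond order at the transition state, and C8-O6 has made 20% of its change in bond order. C7-S2 is further along than C8-O6 at the transition state.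

Which bond carries the motion across the saddle point? C7-S2 makes up 92% of the stretching of the two forming and breaking bonds in the imaginary mode.

What of the three bonds that are neither made nor broken outright? The structure carries a bond order of 1.96 for C7-C1 at the transition state, a bond order of 1.17 for C1-C8 and a bond order of 0.83 for O6-S2.

Does charge shift on the two atoms that are joining? The calculation has -0.07 e on C7 at the reactant end of the path and 1.23 e on S2. Beside these stand -0.24 e on C7 at the transition state and 1.65 e on S2.

Where between the two sides does the transition state lie? The two forming and breaking bonds have made 51% of their change in bond order on average, and this is a central transition state. The step as a whole comes out with a synchronicity of 0.39 at the transition state.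

How high is the climb to this point? Unless something else is named, an energy here is a free energy (harmonic, 1 atm) at ωB97M-V/def2-TZVP on geometries from B3LYP-D3(BJ)/def2-SVP in the gas phase and a barrier is counted from the minimum at the reactant end of the path. The calculation gives a barrier of 28.8 kcal/mol above the minimum at the reactant end of the path, in free energy (harmonic, 1 atm) at ωB97M-V/def2-TZVP//B3LYP-D3(BJ)/def2-SVP in the gas phase.

And where does the step end? The path closes with a -10.4 kcal/mol reaction energy between the minima at the two ends of the path, in free energy (harmonic, 1 atm) at ωB97M-V/def2-TZVP//B3LYP-D3(BJ)/def2-SVP in the gas phase.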